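We write the step up with structures and nothing else on the board: `N(c1ccncc1)(n1c(/[CH:1]=[N:8]/c2ccc(F)cc2)ccc1)CCC.[C:4]([OH:3])([C@@H]1CCC[N:6]1[C:9]1=[CH:7]CCCC1)=O>>C(C)CN(n1cccc1[C@H:1]([NH:8]c1ccc(F)cc1)[C@H:7]1CCCC/[C:9]1=[N+:6]1/[C@H]([C:4](=O)[O-:3])CCC1)c1ccncc1`. The forecaster thought at once of C7 attacking C1 while the acid of the same molecule would deliver H3 from O3 to N8. The change drawn is an addition of a proline enamine to an imine.

Let us follow that reasoning, unhurried, toward the barrier. The forecaster argued that the acid would be essential, since attack alone would place a bare negative charge on N8. It reasoned that protonating N8 in flight would activate the imine and keep the charges close as an ion pair. The forecaster judged the imine a weak electrophile because the pyrrole ring on C1 should donate electron density. The forecaster judged the fluorophenyl group on N8 to help little. The enamine was expected to be a reasonable donor. The forecaster thought the electronic energy of the transition state would lie only modestly above the separated partners, or near them. It reasoned that bringing two large molecules together would cost substantial entropy, and it argued that the developing charge separation would find no stabilization. The forecaster concluded that the free energy barrier would come from these costs on top of that electronic energy.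

Then the proton. The forecaster reasoned that N8 would be far more basic than the carboxylate of the neutral acid once the imine began to pyramidalize. It expected the proton to be well advanced at the saddle point, shared but closer to N8. The forecaster argued that the need to limit charge separation would also keep the transfer level with carbon-carbon bond formation. The forecaster pictured H3-O3 as strongly stretched.

We turn to the calculation. A neural network potential named OrbMol v2 provided geometries and energies. Barriers count from the isolated molecules, in gas-phase free energy (298 K, 1 atm, low modes after Grimme), where nothing else is named.

How high is the saddle point? The computation shows a 25.8 kcal/mol barrier. The blind forecast of 23.0 kcal/mol for the barrier proved 2.8 kcal/mol too low. Next comes a reaction energy of 13.8 kcal/mol, between the isolated, relaxed molecules of the two sides. The path started from one initial conformer.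

Now the bonds themselves. As drawn, C1-C7 and N8-H3 form and H3-O3 breaks, and the product carries a positive charge on N6 and a negative charge on O3. Bond orders are of Wiberg's kind, taken from GFN2-xTB.

The carbon-carbon contact shows C1-C7 of length 2.25 Å at the transition state, beside C1-C7 at 1.60 Å at the path's end. The same contact has a bond order of 0.31 for C1-C7 at the saddle. Around it we read a bond order of 1.40 for C9-C7 and a bond order of 1.35 for N6-C9. On the imine and the acid we find a bond order of 1.35 for C1-N8 and a bond order of 1.44 for O3-C4.

We come to the proton, and to N8-H3. This bond has a bond order of 0.82 for N8-H3. For its length we have N8-H3 of length 1.02 Å at the path's end beside N8-H3 of length 1.04 Å in the transition structure. The guess of 1.20 Å for N8-H3 proved 0.16 Å too long.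

Then H3-O3, the bond that breaks, with a bond order of 0.07 for H3-O3. Its length gives H3-O3 of length 1.00 Å at the reactant end beside H3-O3 of length 1.72 Å in the transition state. The forecast of 1.30 Å for H3-O3 proved 0.42 Å too short. The proton transfer runs ahead of carbon-carbon bond formation at the saddle, so the guess that the two would keep level did not hold. The potential stands in for ωB97M-V with def2-TZVPD. One shift fitted to DFT on similar steps lowered the energy of the saddle point by three tenths of a kcal/mol.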